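Question: which bonds change in this step, and how far does its barrier differ between two kinds of calculation?

The reacting chain carries a benzoyl group at one end and a furan ring at the other, as drawn in `c1ccc([C:1](=[O:3])[N-:8][N+:2]#[C:7]c2ccco2)cc1>>c1ccc(-[c:1]2[o:3][c:7](-c3ccco3)[n:2][n:8]2)cc1`. As drawn, from left to right, this step is a ring closure of an N-acyl nitrile imine to a 1,3,4-oxadiazole.

In the reactant, C1 is the carbonyl carbon of the benzoyl group. It bears the phenyl ring, a double bond to O3 and a single bond to N8. N8 carries the formal negative charge and is bonded to N2. N2 carries the formal positive charge and a triple bond to C7. C7 bears the furan ring, attached through the ring carbon next to the furan oxygen. The reacting chain runs O3, C1, N8, N2, C7, with O3 and C7 as its two ends. Neither end bears a hydrogen atom.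

One bond forms as drawn: C7-O3 is the new bond, and it joins the two ends of the chain. No bond breaks as drawn. C1-O3 drops to a single bond. N8-C1 rises to a double bond. C7-N2, a triple bond in the reactant, becomes a ring bond, written as a double bond in the usual way of drawing this ring. The nitrogen-nitrogen bond stays in place. Reactant and product are isomers.

The product is a neutral oxadiazole with a new five-membered ring of C1, O3, C7, N2 and N8. The ring oxygen O3 now links C1 and C7, C1 bears the phenyl ring, and C7 bears the furan ring.

Electronic energies in the gas phase, barriers from the reactant at its lowest located minimum; both levels on geometries from B3LYP-D3(BJ)/def2-SVP. 5.9 kcal/mol at B3LYP-D3(BJ)/def2-SVP, 3.6 kcal/mol at ωB97M-V/def2-TZVP: this step's barrier moves by -2.3 kcal/mol between the two. Its class, 49 steps computed alike, has a median of -1.4 kcal/mol for that change, with eight of ten from -2.2 kcal/mol to -1.3 kcal/mol: this step lies under the lower end of that span. What to allow for on a next step of this class computed alike: 0.8 kcal/mol around the barrier at B3LYP-D3(BJ)/def2-SVP with the class's median added, as in eight of ten or more of these steps. For this step the sum is 4.5 kcal/mol and the barrier at ωB97M-V/def2-TZVP 3.6 kcal/mol: 0.9 kcal/mol apart, outside the allowance; without the median added the miss is 2.3 kcal/mol; this step is one of the 49 steps counted.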